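`O[C:2](O)=[O:9].N[C:6](N)=[NH:3]`

Note to self: the ring in which the bonds change has four atoms at the saddle point, C2, N3, C6 and O9, and the reaction as drawn is `O[C:2](O)=[O:9].N[C:6](N)=[NH:3]>>N[C:6]1(N)[O:9][C:2](O)(O)[NH:3]1`. The class of this step gathers steps that start from two molecules, drawn from a public data set and recomputed at one level, in each of which, as here, a carbon-nitrogen bond forms, a carbon-oxygen bond forms, a carbon-nitrogen double bond becomes a single bond and a carbon-oxygen double bond becomes a single bond. The class takes in which changing bonds share an atom and leaves out all else in a structure; in size the members go up to 9 non-hydrogen atoms. Two small molecules to start from. `[O:9]=[C:2](O)O` is carbonic acid: C2 carries two hydroxyl groups and a double bond to O9, which gives C2 three oxygen neighbours. `[NH:3]=[C:6](N)N` is guanidine: C6 carries two amino groups and a double bond to N3, which gives C6 three nitrogen neighbours. Among the reacting atoms there is one hydrogen, on N3; C2, C6 and O9 bear none. Both new bonds run between the two molecules. C2-N3 forms, joining the carbon of the acid to the imine nitrogen of guanidine. O9-C6 forms, joining the carbonyl oxygen of the acid to the central carbon of guanidine. C2-O9 drops to a single bond, and C6-N3 drops to a single bond. The product `N[C:6]1(N)[O:9][C:2](O)(O)[NH:3]1` has a new four-membered ring in which carbon and heteroatom alternate, with C2 and C6 each bonded to both O9 and N3. C2 now has four oxygen or nitrogen neighbours, two of them hydroxyl groups outside the ring, and C6 has two amino groups outside the ring. The two barriers told here count from the separated molecules; in this class two molecules meet at the saddle point; all at B3LYP-D3(BJ)/def2-SVP, geometries and harmonic frequencies too, as ideal gases at 298.15 K and 1 atm each. A free energy of activation holds more than the electronic barrier: the changes in zero-point energy and thermal enthalpy, and the entropy change times minus the temperature. The electronic barrier of this step, 27.7 kcal/mol, becomes 41.0 kcal/mol in free energy: the correction amounts to +13.3 kcal/mol. Taken alone the entropy term amounts to +13.4 kcal/mol; joining two freely moving molecules into one unit at the saddle point trades translation and rotation for vibration. 46 of this class's steps give a median correction of +14.1 kcal/mol; their middle four fifths span +12.8 kcal/mol to +15.1 kcal/mol; the step told here lies inside that range. With 14.1 kcal/mol added, the electronic barrier met the barrier in free energy within 1.3 kcal/mol in at least four of five counted steps; the same serves for a further step of the class. The rule's answer for this step is 41.8 kcal/mol, the calculated barrier 41.0 kcal/mol; they part by 0.8 kcal/mol: inside the margin.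

How often such an estimate holds was counted on some computed cases of the class; for further cases it may hold less often.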